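`C[C:4]([CH:7]=[CH2:9])=[CH2:8].C/[N:6]=[CH:2]/c1ccncc1`

One group separates the two reactions: the methyl group on C4 of the diene `C=CC(=C)C` gives way to a chloro group in the diene `C=CC(=C)Cl`, while the imine `C/N=C/c1ccncc1` stays the same. The methyl member, with its reacting atoms labelled, is drawn as `C[C:4]([CH:7]=[CH2:9])=[CH2:8].C/[N:6]=[CH:2]/c1ccncc1>>C[C:4]1=[CH:7][CH2:9][C@H:2](c2ccncc2)[N:6](C)[CH2:8]1`. The chloro member carries the same labels. Two bonds form, C9-C2 and C8-N6, and a six-membered ring closes. C2-N6 drops to a single bond, as do C9-C7 and C4-C8, and C7-C4 rises to a double bond.

The varied group stands on C4, an atom that forms no new bond. C4 is bonded directly to C8, one end of the forming C8-N6, and it is joined to C9, one end of the forming C9-C2, through C7. In both products the group stays on C4, a ring atom double-bonded to C7. Neither new bond therefore touches the group itself.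

This placing leaves three questions open. What does the exchange do to the barrier? How do the two forming bonds stand at each transition state? Where does each reaction end?

Unless something else is named, an energy here is an electronic energy at ωB97M-V/def2-TZVP on geometries from B3LYP-D3(BJ)/def2-SVP in the gas phase and a barrier is counted from the separated molecules. Going from the methyl member to the chloro member lowers the barrier in electronic energy above the separated molecules at ωB97M-V/def2-TZVP//B3LYP-D3(BJ)/def2-SVP in the gas phase by 2.1 kcal/mol, from 24.0 kcal/mol to 21.9 kcal/mol.

Turning to the transition states, the charges are IAO charges and the bond orders are of Wiberg's kind, in the IAO basis, at B3LYP-D3(BJ)/def2-SVP. C8 is the bond-forming atom attached to C4, and the inquiry starts there: how does C8-N6 stand against C9-C2 in each member? At the transition state of the methyl member, C9-C2 is less advanced than C8-N6, and at the transition state of the chloro member, C9-C2 is less advanced than C8-N6. And where on the path do these structures lie? In the calculation, the transition state is early in both members.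

Several measures can be set beside each other for the reacting atoms and the forming bonds. Placed side by side, the two members are about the same in the mean share of their change in bond order that the two forming bonds have made, the charge on C9, the charge on C8, the charge on C2 and the charge on N6, all at the transition state. How evenly do the two forming bonds change in each member? On this point, the synchronicity at the transition state of the chloro member, 0.48, is smaller than that at the transition state of the methyl member, 0.54.

The two reactions end in the products `CC1=CC[C@H](c2ccncc2)N(C)C1` and `CN1CC(Cl)=CC[C@H]1c1ccncc1`. For this final point of the comparison, the reaction energy in electronic energy between the separate, relaxed molecules of the two sides at ωB97M-V/def2-TZVP//B3LYP-D3(BJ)/def2-SVP in the gas phase for the methyl member, -33.3 kcal/mol, and that for the chloro member, -33.6 kcal/mol, are about the same.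

And what of the barriers from the method that supplied the geometries? There, the barrier in electronic energy above the separated molecules at B3LYP-D3(BJ)/def2-SVP in the gas phase for the methyl member, 16.4 kcal/mol, is higher than that for the chloro member, 14.2 kcal/mol.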